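Bonds to make and break, by atom label, straight off the drawing: `O=c1o[cH:7][c:3](-c2ccccc2)[cH:8][cH:1]1.C[C:6]#[CH:4]>>C[C:6]1=[CH:4][C@@H:7]2OC(=O)[C@H:1]1[CH:8]=[C:3]2c1ccccc1`. As drawn, from left to right, this step is a Diels-Alder reaction of a 2-pyrone with an alkyne.

To make: C1-C6 and C7-C4, two new carbon-carbon single bonds. To break outright: none, as drawn; the remaining changes are changes of bond order between atoms that stay joined.

Now the partners. The ring compound `O=c1[cH:1][cH:8][c:3](-c2ccccc2)[cH:7]o1` has six ring atoms, five carbons and one oxygen. Going round from the ring oxygen: C7, C3, C8, C1, then the carbonyl carbon, which closes back onto the ring oxygen and bears its own exocyclic oxygen. C7, C8 and C1 each carry one hydrogen, and C3 carries the phenyl group. The two ring atoms that take up new bonds are C1, the neighbour of the carbonyl carbon, and C7, the neighbour of the ring oxygen. They stand opposite each other across the ring, with C3 and C8 between them on one side.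

The other partner, `[CH:4]#[C:6]C`, is propyne: C6 bears the methyl group, and C4 is the alkyne end with one hydrogen. The pairing as drawn puts the methyl-bearing C6 on C1 and the hydrogen-bearing C4 on C7.

For the bond orders, write the ring with its double bonds at C3-C7 and C1-C8. C3-C7 drops to a single bond, C1-C8 drops to a single bond, and C8-C3 rises to a double bond. C6-C4, a triple bond in propyne, is a double bond in the product.

What is new in the product is a bicyclic framework: C1 and C7 are bridgeheads, each with one hydrogen, joined by three two-atom bridges. One is C8-C3 with the phenyl group on C3, one is C6-C4 with the methyl group on C6, and one is the ring oxygen with the carbonyl carbon.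

B3LYP-D3(BJ)/def2-SVP for energies, geometries and harmonic frequencies alike, ideal gases at 298.15 K and 1 atm each; in this class two molecules meet at the saddle point, and barriers count from the separated molecules. Added here are the changes in zero-point energy and thermal enthalpy and the entropy term, which is minus the temperature times the change in entropy. The barrier goes from 17.8 kcal/mol in electronic energy to 30.4 kcal/mol in free energy: by +12.6 kcal/mol. By itself the entropy term is +12.2 kcal/mol: two molecules that moved freely are one unit at the saddle point, and that motion is now vibration. 157 reactions of the class are counted: their median correction is +13.5 kcal/mol, and four of five run from +12.4 kcal/mol to +14.8 kcal/mol; here it lies inside that range. A margin of 1.3 kcal/mol around the electronic barrier plus 13.5 kcal/mol took in at least four in five of these reactions: keep it for a further reaction. For this reaction the sum is 31.3 kcal/mol, the computed barrier 30.4 kcal/mol: a gap of 0.9 kcal/mol, inside the margin.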